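Look at what sits on the reacting atoms in `C[N-:3][N+:2]#[C:4]c1ccccc1.CC(=O)[C:7]#[CH:1]>>CC(=O)[c:7]1[n:3](C)[n:2][c:4](-c2ccccc2)[cH:1]1`: N3 carries a methyl group, C4 a phenyl ring, C7 an acetyl group and C1 a hydrogen. The step drawn here, read from left to right, is a 1,3-dipolar cycloaddition of a nitrile imine to an alkyne. What is each molecule, then? The nitrile imine is a chain of N3, N2 and C4, and you read its formal charges straight off the drawing: minus on N3, plus on N2. A single bond joins N3 to N2, and a triple bond joins N2 to C4. The alkyne has its triple bond between C7 and C1, and C1 is the terminal carbon of that molecule. The carbonyl carbon of the acetyl group is bonded directly to C7, so the carbonyl stands next to a reacting atom. Which atom meets which? Two bonds form: C4-C1 joins the nitrile imine's carbon to the terminal carbon of the alkyne, and N3-C7 joins the methylated nitrogen to the acetyl-bearing carbon. And what is new in the product? You now have a five-membered ring of N3, N2, C4, C1 and C7, and the two formal charges are gone. In that ring, C4-N2 and C1-C7 are each drawn as double bonds, where the reactants show triple bonds. N3 now has three bonds: to its methyl group, to N2 and to C7. Geometries from B3LYP-D3(BJ)/def2-SVP; on them electronic energies in the gas phase, barriers from the complex of the two partners. From M06-2X/def2-TZVP to ωB97M-V/def2-TZVP this step's barrier goes from 7.0 kcal/mol to 6.8 kcal/mol: by -0.2 kcal/mol. In its class, 121 steps computed alike, the same change comes to -1.3 kcal/mol in the median and to between -1.9 kcal/mol and -0.9 kcal/mol in eight of ten: this step lies over the upper end of that span. The barrier at ωB97M-V/def2-TZVP of a next step computed alike is estimated by its barrier at M06-2X/def2-TZVP with the class's median added, give or take 0.6 kcal/mol: eight of ten or more of the counted steps lay inside. With no median added, this step's two barriers, 7.0 kcal/mol and 6.8 kcal/mol, are 0.2 kcal/mol apart; the sum comes to 5.7 kcal/mol with the median, 1.1 kcal/mol away: outside the allowance; on this step the median added makes the miss larger, not smaller. The 121 steps counted include this step.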